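`C[N+:4](=[CH2:9])[CH-:7]/[CH:1]=[C:5](/C#N)[CH3:6]`

In the reactant, C6 is a methyl carbon and carries H6. It sits on C5, which also holds a cyano group and is doubly bonded to C1. C1 is joined to C7, which bears a formal negative charge. C7 stands next to N4, which bears a formal positive charge, holds a methyl group and is doubly bonded to the methylene carbon C9. The reaction as drawn is `C[N+:4](=[CH2:9])[CH-:7]/[CH:1]=[C:5](/C#N)[CH3:6]>>C[N:4]([CH3:9])/[CH:7]=[CH:1]\[C:5](C#N)=[CH2:6]`.

The step drawn here, read from left to right, is a [1,6] shift of hydrogen from a methyl group, cis to the dipole on the far carbon of the vinyl group, to the methylene end of a vinyl azomethine ylide, giving an N-methyl-1-aminodiene.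

The chain that links the two carbons at stake runs C6, C5, C1, C7, N4, C9, six atoms counted from end to end. In the drawing H6-C9 forms and H6-C6 breaks. C6-C5 rises to a double bond and C1-C7 rises to a double bond. C5-C1 drops to a single bond and N4-C9 drops to a single bond. The product as drawn has no formal charges. C5 keeps its cyano group, and N4 now holds two methyl groups and C7.

For what comes next, unless something else is named, barriers are counted from the minimum at the reactant end of the path and given in electronic energy, in the gas phase, at B3LYP-D3(BJ)/def2-SVP. Bond orders are Wiberg bond orders in the IAO basis and charges are IAO charges.

Take H6, held by C6 and bound for C9: 2% of the way along the stretch of the path in which the bonds change, the electronic energy at B3LYP-D3(BJ)/def2-SVP in the gas phase lies 1.1 kcal/mol above the minimum at the reactant end of the path; H6-C9 measures 1.93 Å (bond order 0.10), H6-C6 measures 1.13 Å (0.85).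

How high does the energy stand at the transition state for this transfer of H6? The climb comes to a barrier of 4.4 kcal/mol above the minimum at the reactant end of the path, in electronic energy at B3LYP-D3(BJ)/def2-SVP in the gas phase. Beside it stands a barrier of 6.6 kcal/mol above the minimum at the reactant end of the path, in electronic energy at ωB97M-V/def2-TZVP//B3LYP-D3(BJ)/def2-SVP in the gas phase.

Where does the transition state lie on the path? 43% of the stretch of the path in which the bonds change lies before the transition state.

How far have the forming and breaking bonds changed at that saddle point? The two forming and breaking bonds have made 38% of their change in bond order at the transition state, on average: by that measure (under 40% early, over 60% late) it is early; where it lies on the way, in per cent of the stretch, is another measure.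

Beyond the transition state, the atoms to look at are once more H6, C9 and C6: 94% of the way along the stretch of the path in which the bonds change, the electronic energy at B3LYP-D3(BJ)/def2-SVP in the gas phase lies 11.6 kcal/mol below the minimum at the reactant end of the path; H6-C9 measures 1.11 Å (bond order 0.88), H6-C6 measures 1.92 Å (0.06).

The path goes on beyond the point at 94% of that stretch: the energy there is still 5.0 kcal/mol above the minimum at the product end of the path. The calculation gives a reaction energy of -16.6 kcal/mol between the minima at the two ends of the path, in electronic energy at B3LYP-D3(BJ)/def2-SVP in the gas phase.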